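`CN(C)C(=O)[C:2]1=[CH:9][CH2:5][CH:11]=[C:3](C)[CH2:10]1`

Two ring methylene carbons, C5 and C10, bear the hydrogens that react in `CN(C)C(=O)[C:2]1=[CH:9][CH2:5][CH:11]=[C:3](C)[CH2:10]1>>CN(C)C(=O)[c:2]1[cH:9][cH:5][cH:11][c:3](C)[cH:10]1.[H][H]`. The step drawn here, read from left to right, is a loss of dihydrogen from a cyclohexa-1,4-diene to an arene.

What stands next to those two carbons? The ring has six members. C5 is bonded to C9 and C11, two ring carbons that each carry one hydrogen. C10 is bonded to C2 and C3. C2 bears the dimethylamide group through its carbonyl carbon, and C3 bears a methyl group. C2 is double-bonded to C9, and C3 is double-bonded to C11.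

Which hydrogens react? C5 holds H5 and C10 holds H10, and each of these carbons also holds a second hydrogen. H5-C5 breaks, C10-H10 breaks, and H5-H10 forms, which gives `[H][H]`.

What is new in the product? `C[c:3]1[cH:11][cH:5][cH:9][c:2](C(=O)N(C)C)[cH:10]1` has a benzene ring, in which C5 and C10 each bear one hydrogen. C5-C11, C5-C9, C3-C10 and C10-C2 gain double-bond character; C11-C3 and C2-C9, drawn double in the reactant, are arene ring bonds in the product.

On geometries from B3LYP-D3(BJ)/def2-SVP throughout: electronic energies in the gas phase, with barriers from the reactant at its lowest located minimum. 45.7 kcal/mol at B3LYP-D3(BJ)/def2-SVP, 49.5 kcal/mol at ωB97M-V/def2-TZVP: this step's barrier moves by +3.8 kcal/mol between the two. For that change the class's median is +3.6 kcal/mol over 100 steps computed alike; eight of ten lie between +3.2 kcal/mol and +4.0 kcal/mol; this step lies inside that span. The barrier at B3LYP-D3(BJ)/def2-SVP with the class's median added came within 0.4 kcal/mol of the barrier at ωB97M-V/def2-TZVP in eight of ten or more of these steps: allow for as much on a next step of the class. Taken as it is, this step's barrier at B3LYP-D3(BJ)/def2-SVP misses the one at ωB97M-V/def2-TZVP by 3.8 kcal/mol; the sum with the median, 49.3 kcal/mol, is 0.2 kcal/mol off, within the allowance. The 100 steps counted do not include this step.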